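Which bonds change in the step `C(=O)(c1ccc(Cl)c(c1)O)Nc1c(N(C(=O)c2ccc(Cl)c(c2)O)C[CH:8]=[CH2:2])[c:4]cc(Cl)c1>>O=C(Nc1c2N(C(c3ccc(Cl)c(c3)O)=O)C[CH:8][CH2:2][c:4]2cc(c1)Cl)c1ccc(Cl)c(O)c1`, and how high is its barrier?

Answer: C4 is the radical carbon of the central aromatic ring. One ring neighbour of C4 carries hydrogen, and the chlorine sits on the next ring carbon beyond it. The other ring neighbour of C4 bears a tertiary amide nitrogen, and the carbon beyond that bears a secondary amide group. The tertiary nitrogen carries a benzoyl group with chlorine and hydroxyl substituents, and it also carries the allyl group. In that allyl group, a methylene links the nitrogen to C8, and C2 is the terminal methylene. In kind, the step is an attack of an aryl radical on an allyl group that makes a six-membered ring.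

One new bond is drawn, C2-C4. C2-C8 drops to a single bond, and the product has its radical on C8. How long is the new bond at the saddle point, and how does C2-C8 compare there with the drawn double bond?

The drawn double bond shows C2-C8 of length 1.32 Å at the reactant end. The optimised saddle structure has C2-C4 of length 2.35 Å at the saddle point and C2-C8 at 1.34 Å in the transition structure. The new ring carries a C2-C4 length of 1.51 Å at the path's product end and C2-C8 at 1.49 Å at the product end of the path.

How high is the barrier, and where does the step finish? For the energies, the zero is the path's first minimum, in gas-phase free energy (298 K, 1 atm, Grimme's treatment of low modes). The source of the energies and geometries is a neural network potential, OrbMol v2. The computation returns a 4.4 kcal/mol barrier. For the closure as a whole, it gives a -39.0 kcal/mol reaction energy between the minima at either end. The barrier rests on one starting conformer. The potential imitates ωB97M-V in def2-TZVPD.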